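`CC[CH:1]=[N+:3]=[N-:5].C/[CH:7]=[CH:4]\C=O`

Which groups sit at the reacting atoms? In the diazo compound, C1 carries an ethyl group and one hydrogen and is double-bonded to N3, the atom with the formal positive charge; N5, at the end of the chain, holds the formal negative charge. C7 and C4 are the two carbons of the alkene double bond. C7 carries a methyl group and one hydrogen, C4 a formyl group and one hydrogen, and these two groups stand cis across C7-C4.

What is drawn between these molecules? The reaction as drawn is `CC[CH:1]=[N+:3]=[N-:5].C/[CH:7]=[CH:4]\C=O>>CC[C@@H:1]1[N:3]=[N:5][C@H:4](C=O)[C@@H:7]1C`. The step drawn here, read from left to right, is a 1,3-dipolar cycloaddition of a diazo compound to an alkene.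

What stands on the product side? One molecule stands there, with a ring of five atoms in the order C1, N3, N5, C4, C7: three carbons and two nitrogens. N3 and N5 carry no formal charge in it, and the drawing gives C1, C4 and C7 each a defined configuration.

Which bonds differ between the two sides? Two bonds form, C1-C7 and N5-C4, and these two close the ring. C1-N3 drops to a single bond. C7-C4 drops to a single bond.

All energies are electronic energies in the gas phase; one set of geometries, optimised at B3LYP-D3(BJ)/def2-SVP, serves both levels; a reaction energy is the difference between the separate, relaxed molecules of the two sides.

From B3LYP-D3(BJ)/def2-SVP to ωB97M-V/def2-TZVP this step's reaction energy goes from -29.5 kcal/mol to -37.7 kcal/mol; that is a shift of -8.2 kcal/mol.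

Within the class, over 719 counted steps, shifts run from -7.4 kcal/mol to -4.4 kcal/mol in eight cases of ten, with a median of -5.9 kcal/mol; this step, one of those counted, lies under that span.

Given a further step of the class, the class's rule gives its reaction energy at ωB97M-V/def2-TZVP as the one at B3LYP-D3(BJ)/def2-SVP less 5.9 kcal/mol, usually to within 1.5 kcal/mol, as far as that span reaches from the median; the margin tells how well the one level can stand in for the other in this class, not how accurate either is.

On this step: -29.5 kcal/mol less 5.9 kcal/mol gives -35.4 kcal/mol, where ωB97M-V/def2-TZVP gives -37.7 kcal/mol; the difference, 2.3 kcal/mol, is outside the margin.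

How often such an estimate holds was counted on some computed cases of the class; for further cases it may hold less often.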